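Look first at the drawing: `COC(=O)[N:3]=[N+:5]=[N-:4].COC[CH:8]=[CH2:9]>>COC[C@@H:8]1[N:3](C(=O)OC)[N:5]=[N:4][CH2:9]1`. You see an azide with an ester group on N3, and an alkene whose C8 carries a methoxymethyl group while C9 is a plain methylene end. Now exchange the alkene for `[CH2:9]=[CH:8]C(=O)C(F)(F)F`: the azide stays, and C8 carries a trifluoroacetyl group. Where does the change sit? Directly on a reacting atom. Two bonds form, N3-C8 and N4-C9. The varied group sits on C8, an atom that gains a bond. The product ring has five atoms: N3, N5, N4, C9 and C8.

What would you guess from these structures alone? The forecaster reasoned that the methoxymethyl group would leave the alkene essentially unactivated. The forecaster judged the trifluoroacetyl group to be a strong acceptor conjugated with the double bond. It expected that conjugation to pull down the empty orbital of the alkene and enlarge its coefficient on C9. N4 should then attack C9 strongly and stabilize the transition state. The forecaster concluded that the trifluoroacetyl member would have the lower barrier, and it guessed a definite gap between the two.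

Energies are given in electronic energy at ωB97M-V/def2-TZVP//B3LYP-D3(BJ)/def2-SVP in the gas phase, unless something else is named, and a barrier is counted from the separated molecules. On the order of the two members, the blind forecast that the trifluoroacetyl member would have the lower barrier does not hold: the barrier in electronic energy above the separated molecules at ωB97M-V/def2-TZVP//B3LYP-D3(BJ)/def2-SVP in the gas phase for the trifluoroacetyl member, 19.4 kcal/mol, is higher than that for the methoxymethyl member, 18.1 kcal/mol. The blind forecast of 3.0 kcal/mol for the gap by which the trifluoroacetyl member would lie below the other, both barriers taken in electronic energy above the separated molecules at ωB97M-V/def2-TZVP//B3LYP-D3(BJ)/def2-SVP in the gas phase, came out 4.3 kcal/mol too large.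

How far apart do the two members stand, then? The barrier in electronic energy above the separated molecules at ωB97M-V/def2-TZVP//B3LYP-D3(BJ)/def2-SVP in the gas phase of the trifluoroacetyl member lies 1.3 kcal/mol above that of the methoxymethyl member. For comparison, the barrier in electronic energy above the separated molecules at B3LYP-D3(BJ)/def2-SVP in the gas phase for the methoxymethyl member, 10.6 kcal/mol, and that for the trifluoroacetyl member, 11.1 kcal/mol, are about the same.

Now step to the transition states themselves. By bond order is meant the Wiberg bond order in the IAO basis, by charge the IAO charge, at B3LYP-D3(BJ)/def2-SVP. The transition state is early in both members. The varied group stands on C8. The next bond to ask about is N3-C8, and with it the charges on N3 and N4. The two members are about the same in the share of its change in bond order that N3-C8 has made, the charge on N3 and the charge on N4, all at the transition state.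

What of N4-C9, at the methylene end of the alkene? N4-C9 has covered 39% of the way to its product bond order at the transition state of the methoxymethyl member, and N4-C9 has covered 44% of the way to its product bond order at the transition state of the trifluoroacetyl member.

Where does each step end, once the ring has closed? The reaction energy in electronic energy between the separate, relaxed molecules of the two sides at ωB97M-V/def2-TZVP//B3LYP-D3(BJ)/def2-SVP in the gas phase for the trifluoroacetyl member, -27.9 kcal/mol, is higher than that for the methoxymethyl member, -34.0 kcal/mol.

Go back now to the transition states and to the two alkene carbons, beginning with the atom that bears the varied group. The charge on C8 at the transition state of the trifluoroacetyl member, -0.15 e, is more negative than that at the transition state of the methoxymethyl member, -0.07 e. At the methylene end, the charge on C9 at the transition state of the trifluoroacetyl member, -0.24 e, is more positive than that at the transition state of the methoxymethyl member, -0.29 e.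

Does the charge on C9 at the transition state go along with the barrier here?

In this pair the lower barrier in electronic energy above the separated molecules at ωB97M-V/def2-TZVP//B3LYP-D3(BJ)/def2-SVP in the gas phase goes with the more negative charge on C9 at the transition state.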